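How high is the barrier of the step drawn below, and how far does that number differ from one level of theory to the next?

The drawn reaction `Fc1ccc([N+:8]([BH3-:9])=[CH2:1])cc1>>Fc1ccc([N:8]([BH2:9])[CH3:1])cc1` puts three groups on the nitrogen N8: a phenyl ring with fluorine at the position opposite N8, the boron B9 with its three hydrogens, H9 among them, and the methylene carbon C1, joined to N8 by a double bond. On the left, N8 bears the formal plus charge and B9 the formal minus charge. On the right, neither atom bears a formal charge, the former H9 stands on C1, which has become a methyl group, and B9 keeps two hydrogens. H9-C1 forms, B9-H9 breaks, and C1-N8 drops to a single bond.

As drawn, from left to right, this step is a hydride shift from boron to carbon in the Lewis adduct of a borane and an imine. The step starts from the Lewis adduct of the borane and the imine, and the B-N bond stays; the saddle point and the path are computed here for that adduct alone, in the gas phase.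

The saddle point and the minima on both sides were optimised at B3LYP-D3(BJ)/def2-SVP. Both M06-2X/6-31G(d) and ωB97M-V/def2-TZVP are single points on those geometries. Three questions are open. How high does the saddle point stand above the adduct at the level of its own geometry? What does each single point give for the barrier? How far does each of these numbers lie from the first one?

The setting, unless another is named: electronic energy, B3LYP-D3(BJ)/def2-SVP, the gas phase, with a barrier measured from the reactant at its lowest located minimum. For the passage of H9 from B9 to C1, the calculation yields a barrier of 27.0 kcal/mol above the reactant at its lowest located minimum, in electronic energy at B3LYP-D3(BJ)/def2-SVP in the gas phase. The first single point yields a barrier of 27.4 kcal/mol above the reactant at its lowest located minimum, in electronic energy at M06-2X/6-31G(d)//B3LYP-D3(BJ)/def2-SVP in the gas phase. The second single point yields a barrier of 26.9 kcal/mol above the reactant at its lowest located minimum, in electronic energy at ωB97M-V/def2-TZVP//B3LYP-D3(BJ)/def2-SVP in the gas phase.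

Now the energy of the whole step, from the adduct to the amine on the right. The optimised structures have a reaction energy that comes to -31.8 kcal/mol between the reactant and the product, each at its lowest located minimum, in electronic energy at B3LYP-D3(BJ)/def2-SVP in the gas phase. The first single point has a reaction energy that comes to -33.3 kcal/mol between the reactant and the product, each at its lowest located minimum, in electronic energy at M06-2X/6-31G(d)//B3LYP-D3(BJ)/def2-SVP in the gas phase. The second has a reaction energy that comes to -32.0 kcal/mol between the reactant and the product, each at its lowest located minimum, in electronic energy at ωB97M-V/def2-TZVP//B3LYP-D3(BJ)/def2-SVP in the gas phase.

That leaves the last question, the distance of each single-point barrier from the barrier of the geometry's own level. For the first single point, with B3LYP-D3(BJ)/def2-SVP as the reference, M06-2X/6-31G(d)//B3LYP-D3(BJ)/def2-SVP moves the barrier, counted from the reactant at its lowest located minimum, by no more than 0.4 kcal/mol, in electronic energy in the gas phase: the two values count as about the same. For the second, with B3LYP-D3(BJ)/def2-SVP as the reference, ωB97M-V/def2-TZVP//B3LYP-D3(BJ)/def2-SVP moves the barrier, counted from the reactant at its lowest located minimum, by no more than 0.1 kcal/mol, in electronic energy in the gas phase: the two values count as about the same.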